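Question: at each of three levels of theory, on one set of optimised structures, how high is the barrier of this step, and what does each change of level do to it?

The bond to be made in `CCC[C:8]#[N+:5][N-:2]/[C:7](OC)=[N:6]/C>>CCC[c:8]1[n:5][n:2][c:7](OC)[n:6]1C` is C8-N6, and as drawn no bond is broken. Read the left side along its chain. A propyl chain sits on C8, and C8 is joined to N5 by a triple bond. N5 carries a formal positive charge and is bonded to N2, which carries a formal negative charge. N2 is bonded to C7, C7 holds a methoxy group and a double bond to N6, and N6 holds a methyl group. A new bond between C8 and N6 joins the two ends of the chain C8, N5, N2, C7, N6, so a five-membered ring closes, and the right side shows that ring with both formal charges gone.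

The step drawn here, read from left to right, is a ring closure of an N-imidoyl nitrile imine to a 4H-1,2,4-triazole.

In the ring, C8-N5 drops from a triple to a double bond, C7-N6 drops to a single bond and N2-C7 gains double-bond character.

The saddle point and the minima on both sides were optimised at B3LYP-D3(BJ)/def2-SVP. The levels M06-2X/6-311+G(d,p) and M06-2X/6-31G(d) enter as single points on those structures. Two questions stay open. What does going from the geometry's own level to each of these two do to the barrier? And how high is the barrier at each level? The level is B3LYP-D3(BJ)/def2-SVP in the gas phase, the energies are given in electronic energy and a barrier is counted from the reactant at its lowest located minimum, unless something else is named.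

Take the shifts in the order in which the two single-point levels were named. In the calculation, set against B3LYP-D3(BJ)/def2-SVP, M06-2X/6-311+G(d,p)//B3LYP-D3(BJ)/def2-SVP moves the barrier, counted from the reactant at its lowest located minimum, by 0.3 kcal/mol: the two values count as about the same; both barriers are in electronic energy in the gas phase. The second single-point level comes next. For this ring closure, set against B3LYP-D3(BJ)/def2-SVP, M06-2X/6-31G(d)//B3LYP-D3(BJ)/def2-SVP moves the barrier, counted from the reactant at its lowest located minimum, by 0.6 kcal/mol: the two values count as about the same; both barriers are in electronic energy in the gas phase.

The barriers themselves stand behind these shifts. Level after level on the same structures (the saddle point and the minima on both sides, from B3LYP-D3(BJ)/def2-SVP), the barrier in electronic energy above the reactant at its lowest located minimum in the gas phase reads 6.9 kcal/mol at B3LYP-D3(BJ)/def2-SVP, 7.2 kcal/mol at M06-2X/6-311+G(d,p) and 7.5 kcal/mol at M06-2X/6-31G(d).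

Now the reaction energies, with the levels in the same sequence. For the closed ring, the calculation arrives at a -49.9 kcal/mol reaction energy in electronic energy between the reactant and the product, each at its lowest located minimum at B3LYP-D3(BJ)/def2-SVP in the gas phase. Next comes a -54.8 kcal/mol reaction energy in electronic energy between the reactant and the product, each at its lowest located minimum at M06-2X/6-311+G(d,p)//B3LYP-D3(BJ)/def2-SVP in the gas phase. The remaining entry is a -56.4 kcal/mol reaction energy in electronic energy between the reactant and the product, each at its lowest located minimum at M06-2X/6-31G(d)//B3LYP-D3(BJ)/def2-SVP in the gas phase.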